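One ketene, `C[CH:7]=[C:1]=O`, carries a methyl group on its terminal carbon C7, and C7 is doubly bonded to the central carbon C1. The other ketene, `[O:6]=[C:8]=CF`, carries a fluorine on its terminal carbon, and that carbon is doubly bonded to the central carbon C8, which in turn is doubly bonded to the oxygen O6. The drawn product `C[C@@H:7]1[C:1](=O)[O:6]/[C:8]1=C/F` holds a four-membered ring. Two bonds form, the new bond C7-C8 and the new bond C1-O6. C7-C1 drops to a single bond, and C8-O6 drops to a single bond. C8 stays doubly bonded to the carbon that bears the fluorine, now outside the ring.

As drawn, from left to right, this step is a [2+2] cycloaddition of two ketenes to a 4-alkylidene beta-lactone (the diketene type).

What can be asked of a drawing like this, and what would one dare to guess from it? The forecaster reasoned that the terminal carbon of a ketene should be nucleophilic and the central carbon electrophilic. The methyl group should make C7 more nucleophilic, and the fluorine should leave C8 more electron poor. The forecaster concluded that C7 would attack C8 in the opening event, and that negative charge would then build up on O6 while C1 took on positive character. C1-O6 would change only subsequently, by this reasoning. The forecaster expected that closure to come largely past the saddle point, and it pictured the closure as a second stage of the path. The forecaster judged that the saddle would sit midway between the two ends, since the carbon-carbon bond would be only partly formed and the ring still open. The forecaster argued that the two ketenes would have to twist into a nearly perpendicular arrangement, and that closing so small a ring would cost energy. It reasoned that pairing a methyl group with a fluorine should lower the barrier.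

Each of these claims can be tested, but a test needs terms. What is an energy counted from, and what measures the progress of a bond? Here, unless something else is named, an energy here is an electronic energy at B3LYP-D3(BJ)/def2-SVP in the gas phase, and a barrier is counted from the complex of the two partners. Also, by bond order is meant the Wiberg bond order in the IAO basis.

The two new contacts are the things to watch. Where do their atoms stand near the start of the stretch in which the bonds change? At 2% of the stretch of the path in which the bonds change the electronic energy at B3LYP-D3(BJ)/def2-SVP in the gas phase is 3.9 kcal/mol above the complex of the two partners, with C7-C8 at 2.46 Å (bond order 0.12), C1-O6 at 2.90 Å (0.02).

Next comes the saddle itself, and the sceptic's question is where it really lies. The transition state comes at 41% of the stretch of the path in which the bonds change. What do the two contacts look like at that spot? At 41% of the stretch of the path in which the bonds change the electronic energy at B3LYP-D3(BJ)/def2-SVP in the gas phase is 12.0 kcal/mol above the complex of the two partners, with C7-C8 at 1.68 Å (bond order 0.68), C1-O6 at 2.50 Å (0.12).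

How high is this point, and does the answer depend on the method? The calculation finds a barrier in electronic energy above the complex of the two partners at B3LYP-D3(BJ)/def2-SVP in the gas phase that comes to 12.0 kcal/mol. Checked at a second level, the climb stands at a barrier in electronic energy above the complex of the two partners at ωB97M-V/def2-TZVP//B3LYP-D3(BJ)/def2-SVP in the gas phase that comes to 11.7 kcal/mol. The blind forecast of 23.0 kcal/mol for the barrier in electronic energy above the complex of the two partners at B3LYP-D3(BJ)/def2-SVP in the gas phase came out 11.0 kcal/mol too high.

Is the saddle placed by its energy alone, or by the bonds? On its place in the reaction, the blind forecast that the transition state would be central does not hold: judged by how far the bond changes have come, the transition state is early.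

Do the two bonds change together or one after the other? A single geometry cannot settle that, so each bond has to be followed on its own. At the saddle, C7-C8 is further along than C1-O6 at the transition state. Over the whole stretch, C7-C8 is half changed at 31% of the stretch of the path in which the bonds change. For the other bond, C1-O6 is half changed at 70% of that stretch. Regarding the sequence, the blind forecast that C7-C8 would change before C1-O6 along the path holds: along the path C1-O6 lags behind C7-C8. The forecast that the path would run in two stages does not hold: along the path the bonds change in one stage.

That leaves the far side of the saddle, and the ring closure at C1-O6 as the thing to inspect there. How short has that contact become, and where does the energy stand? At 76% of the stretch of the path in which the bonds change the electronic energy at B3LYP-D3(BJ)/def2-SVP in the gas phase is 1.7 kcal/mol below the complex of the two partners, with C7-C8 at 1.53 Å (bond order 0.91), C1-O6 at 1.80 Å (0.57).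

The point at 76% of that stretch is not the path's end: its energy stands 35.0 kcal/mol above the minimum at the product end of the path. The step carries a reaction energy in electronic energy between the minima at the two ends of the path at B3LYP-D3(BJ)/def2-SVP in the gas phase that comes to -36.7 kcal/mol.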